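`C[C:4]#[N+:8][O-:5].COC(=O)[C:1]1=[CH:6]CCC1=O>>COC(=O)[C@@:1]12C(=O)CC[C@@H:6]1[O:5][N:8]=[C:4]2C`

`C[C:4]#[N+:8][O-:5].C[C:1]1=[CH:6]CCC1=O>>C[C:4]1=[N:8][O:5][C@@H:6]2CCC(=O)[C@:1]12C`

Read from left to right, both reactions drawn here are of one class: each is a 1,3-dipolar cycloaddition of a nitrile oxide to an alkene.

The single change between the two structures is the group on C1: a methoxycarbonyl group in the methoxycarbonyl member, a methyl group in the methyl member. This group stands directly on C1, an atom that gains a bond. Both alkenes react with the same molecule, acetonitrile oxide, in which C4 bears a methyl group and is triple-bonded to N8. N8 carries a formal positive charge and is bonded to O5, which carries a formal negative charge. Each alkene is a cyclopentenone: a five-membered carbocycle that holds a ketone and the double bond C1-C6. C1 is bonded to the ketone carbon, and C6 bears one hydrogen. In both members two bonds form, C4-C1 and O5-C6. C1-C6 drops to a single bond and C4-N8 drops to a double bond; no bond breaks outright. Each product is a bicycle: a new five-membered ring of C1, C4, N8, O5 and C6 is fused to the carbocycle along C1-C6, and the ketone stays in the carbocycle. C1 is now bonded to C4, C6, the ketone carbon and the varied group.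

The energies at both levels rest on the geometries optimised at B3LYP-D3(BJ)/def2-SVP; no lower barrier is named where the two lie within 1.0 kcal/mol; a barrier means, for both members, the height above the separated molecules; the kind of energy and the medium stay the same throughout: electronic energy, in the gas phase.

For the methoxycarbonyl member the barrier at B3LYP-D3(BJ)/def2-SVP is 2.4 kcal/mol, for the methyl member it is 7.4 kcal/mol, a gap of 5.0 kcal/mol with the methoxycarbonyl member as the lower.

At B3LYP-D3(BJ)/def2-TZVP one finds a barrier of 6.6 kcal/mol for the methoxycarbonyl member and of 10.9 kcal/mol for the methyl member; the gap is 4.3 kcal/mol, and the lower barrier is the methoxycarbonyl member's.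

Between B3LYP-D3(BJ)/def2-SVP and B3LYP-D3(BJ)/def2-TZVP the two barriers move by +4.2 kcal/mol (the methoxycarbonyl member) and +3.5 kcal/mol (the methyl member); the methyl member's barrier less the methoxycarbonyl member's makes a gap of +5.0 kcal/mol before the change and of +4.3 kcal/mol after, a move of 0.7 kcal/mol.

With 781 pairs of 884 reactions of this class counted, the same change of level moves a barrier by 2.8 kcal/mol in the median and a pair's gap by 0.3 kcal/mol, sizes without sign; eight of ten gaps move by 0.7 kcal/mol or less; 445 of the pairs have a gap that is called at B3LYP-D3(BJ)/def2-SVP: at B3LYP-D3(BJ)/def2-TZVP the order is kept in 378 of these, turned round in none and too close to call in 67; the count takes in this pair too.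

With a further pair of the class in view, the gap at B3LYP-D3(BJ)/def2-SVP stands for the gap at B3LYP-D3(BJ)/def2-TZVP, give or take 0.7 kcal/mol in eight cases of ten; a barrier by itself moves by 2.8 kcal/mol in the median, at least twice as far as a gap (0.3 kcal/mol); how true either level is lies outside these numbers.

This pair's own move of the gap, 0.7 kcal/mol, lies within the 0.7 kcal/mol that covers eight cases of ten; the pair's order holds: the methoxycarbonyl member has the lower barrier at B3LYP-D3(BJ)/def2-SVP and at B3LYP-D3(BJ)/def2-TZVP.

How often such an estimate holds was counted on some computed cases of the class; for further cases it may hold less often.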